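`C[CH2:3][CH3:1].CC[NH:4][OH:6]`

Five atoms make up the ring in which everything changes: C1, C3, H6, O6 and N4. It pays to check that against the drawing. In the reactants `C[CH2:3][CH3:1]` and `CC[NH:4][OH:6]`, C1 is a methyl carbon bonded to the methylene carbon C3, and N4 carries an ethyl group, a hydrogen and the hydroxyl oxygen O6, which holds H6. In the products `CC[N@@H+:4]([O-:6])[CH3:1]` and `C[CH3:3]`, the methyl group sits on N4, which is drawn with a positive formal charge beside a negative O6, and C3 has the former H6 in place of C1. So N4-C1 forms and H6-C3 forms, while C3-C1 breaks and O6-H6 breaks.

What has to be known next is the source of the numbers.

Bond orders (Wiberg, IAO basis) and IAO charges are ours, at B3LYP-D3(BJ)/def2-SVP on the geometries of the RGD1 data set. The saddle point and the energies are that set's own: electronic energies at B3LYP-D3/TZVP in the gas phase, each side as the set optimised it, each molecule on its own. The set assigned the saddle point to this reaction with a trained classifier, and it reports no path followed from it at a DFT level.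

How wide is the ring at the saddle point? The optimised structure has lengths of 2.34 Å for N4-C1 and 1.47 Å for H6-C3 and 2.48 Å for C3-C1 and 1.11 Å for O6-H6 at the transition state. Distances between different elements are awkward to set against each other, and bond orders are the next thing to ask for. For the two breaking bonds, the bond order of C3-C1 at the transition state, 0.46, is smaller than that of O6-H6, 0.54. For the two forming bonds, the bond order of N4-C1 at the transition state, 0.29, and that of H6-C3, 0.33, are about the same.

How far has each bond come in its own change? On the carbon-carbon bond and the new bond to nitrogen: C3-C1 has made 55% of its change in bond order at the transition state, and N4-C1 has made 31% of its change in bond order. On the methyl carbon's two bonds, at the transition state, N4-C1 is less advanced than C3-C1. On the two bonds of the hydrogen, O6-H6 and H6-C3 are about equally far along at the transition state. Over the whole ring, on average the four forming and breaking bonds stand at 40% of their change in bond order at the transition state, and this is an early transition state.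

How high is the climb? The computed answer is a 91.6 kcal/mol barrier above the separate reactants. How do the two sides compare? The calculation finds a reaction energy that comes to 18.7 kcal/mol. For the back reaction that leaves a 72.9 kcal/mol reverse barrier above the separate products.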